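`CC[B:8](CC)[CH2:5][C:4](CC#N)=[O:1]`

Notes for later, the boron step. On the left, B8 carries two ethyl groups and is bonded to C5, a methylene carbon. Next to C5 stands the carbonyl carbon C4, which holds O1 by a double bond and carries a cyanomethyl group on its other side.

The step as drawn: `CC[B:8](CC)[CH2:5][C:4](CC#N)=[O:1]>>CC[B:8](CC)[O:1][C:4](CC#N)=[CH2:5]`.

As drawn, from left to right, this step is a 1,3-shift of boron from carbon to oxygen in an alpha-boryl ketone.

Reading the two sides against each other: B8-O1 forms and B8-C5 breaks, C4-O1 drops to a single bond, and C5-C4 rises to a double bond. On the right, B8 sits on O1 and C5 is a methylene end.

From the structures one would expect O1 to lean toward the empty orbital on B8. The forecaster reasoned that this attraction would make B8-O1 change before B8-C5. The forecaster reasoned that the new boron-oxygen bond would be much stronger than the boron-carbon bond it would replace, so the step should release energy and the transition state should lie early. The forecaster concluded that the cleavage would have to come at once as the new bond tightened, so the path should run in one stage. The forecaster judged that the driving force and the match between oxygen and boron would keep the barrier down.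

Conventions for what comes next: unless something else is named, an energy here is an electronic energy at B3LYP-D3(BJ)/def2-SVP in the gas phase and a barrier is counted from the minimum at the reactant end of the path. By bond order is meant the Wiberg bond order in the IAO basis, by charge the IAO charge.

Along the path, the atoms to watch are B8, O1 and C5. At 2% of the stretch of the path in which the bonds change, the electronic energy at B3LYP-D3(BJ)/def2-SVP in the gas phase is 3.4 kcal/mol above the minimum at the reactant end of the path, with B8-O1 at 2.36 Å (bond order 0.11), B8-C5 at 1.61 Å (0.92).

Where does the transition state lie? 36% of the stretch of the path in which the bonds change lies before the transition state.

How do B8-O1 and B8-C5 stand at that spot? At 36% of the stretch of the path in which the bonds change, the electronic energy at B3LYP-D3(BJ)/def2-SVP in the gas phase is 10.5 kcal/mol above the minimum at the reactant end of the path, with B8-O1 at 1.61 Å (bond order 0.66), B8-C5 at 1.84 Å (0.60).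

How far along is the transition state by bond order? The blind forecast that the transition state would be early does not hold: the two forming and breaking bonds have made 47% of their change in bond order at the transition state, on average: by that measure (under 40% early, over 60% late) it is central; where it lies on the way, in per cent of the stretch, is another measure.

Do B8-O1 and B8-C5 change together or one after the other? The blind forecast that B8-O1 would change before B8-C5 along the path has the numbers leaning for it: they put B8-O1 ahead, though not by enough on every measure for a firm call. At the transition state, B8-O1 is further along than B8-C5.

As for the shape of the path, the blind forecast that the path would run in one stage holds: along the path the bonds change in one stage.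

Now the height of the climb. With the triple-zeta functional on these geometries, the calculation gives a 9.0 kcal/mol barrier at ωB97M-V/def2-TZVP//B3LYP-D3(BJ)/def2-SVP in the gas phase, in electronic energy, above the minimum at the reactant end of the path. The path's own figure is a 10.5 kcal/mol barrier at B3LYP-D3(BJ)/def2-SVP in the gas phase, in electronic energy, above the minimum at the reactant end of the path. The blind forecast of 12.0 kcal/mol for the barrier in electronic energy above the minimum at the reactant end of the path at B3LYP-D3(BJ)/def2-SVP in the gas phase came out 1.5 kcal/mol too high, which counts as a hit.

On the other side of the barrier, B8-O1 and B8-C5 are the bonds to read again. At 100% of the stretch of the path in which the bonds change, the electronic energy at B3LYP-D3(BJ)/def2-SVP in the gas phase is 13.0 kcal/mol below the minimum at the reactant end of the path, with B8-O1 at 1.40 Å (bond order 1.08), B8-C5 at 2.90 Å (0.02).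

From the point at 100% of that stretch the energy has 6.1 kcal/mol yet to fall to the minimum at the product end of the path. The calculation arrives at a reaction energy of -19.1 kcal/mol at B3LYP-D3(BJ)/def2-SVP in the gas phase, in electronic energy, between the minima at the two ends of the path.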